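How far does the barrier of this step shift between two kinds of calculation, and what do I allow for on a next step of its class?

Look at what sits on the reacting atoms in the step as drawn: `C/[N:8]=[C:1](\c1ccccc1Cl)[O:3][C:7](C)=O>>C[N:8]([C:1](c1ccccc1Cl)=[O:3])[C:7](C)=O`. As drawn, from left to right, this step is a Mumm rearrangement.

Take the reactant atom by atom. C1 carries a double bond to N8, a single bond to O3 and an aromatic ring. That ring is a benzene ring of six carbons, and a chlorine atom sits on the ring carbon next to the one joined to C1. N8 bears a methyl group as its only substituent besides C1. O3 links C1 to C7, and C7 is the carbonyl carbon of an acetyl group: it bears a methyl group and a doubly bonded oxygen that carries no label. The four labelled atoms therefore stand in a row, N8, C1, O3, C7, with the acetyl group at the oxygen end of that row.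

Now the changes, of which there are four. The N8-C7 bond forms. The O3-C7 bond breaks. C1-O3 rises to a double bond, and C1-N8 drops to a single bond. The acetyl group passes from O3 to N8 in the same step, and the chlorinated ring stays on C1. The methyl group and the carbonyl oxygen stay on C7.

The product is an imide: N8 now bears three carbon substituents, namely its methyl group, C1 and C7, and C1 is now a carbonyl carbon with O3 as its oxygen.

On geometries from B3LYP-D3(BJ)/def2-SVP throughout: electronic energies in the gas phase, with barriers from the reactant at its lowest located minimum. At M06-2X/def2-TZVP this step's barrier is 22.4 kcal/mol, at ωB97M-V/def2-TZVP 20.2 kcal/mol: a move by -2.2 kcal/mol. Of its class 110 steps are computed alike: for them that move has a median of -2.6 kcal/mol, and eight of ten lie between -2.9 kcal/mol and -2.1 kcal/mol: this step lies inside that span. What to allow for on a next step of this class computed alike: 0.5 kcal/mol around the barrier at M06-2X/def2-TZVP with the class's median added, as in eight of ten or more of these steps. For this step the sum is 19.8 kcal/mol and the barrier at ωB97M-V/def2-TZVP 20.2 kcal/mol: 0.4 kcal/mol apart, within the allowance; without the median added the miss is 2.2 kcal/mol; this step is itself among the 110 steps counted.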